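The reaction as drawn is `CC/[CH:7]=[N+:6](/C)[O-:9].FC[C:4]#[CH:1]>>CC[C@@H:7]1[N:6](C)[O:9][CH:1]=[C:4]1CF`. On the left, C7 carries an ethyl group and one hydrogen and is double-bonded to N6. N6 carries a methyl group and the formal positive charge, and O9, bonded to N6, bears the formal negative charge. In the alkyne, C1 is the terminal carbon with its hydrogen, and C4 bears the fluoromethyl group.

Two bonds form, C7-C4 and O9-C1. The ring on the right holds five atoms: C7, N6, O9, C1 and C4. C7-N6 drops to a single bond, and C4-C1 is a triple bond on the left and a double bond on the right.

The step drawn here, read from left to right, is a 1,3-dipolar cycloaddition of a nitrone to an alkyne.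

The saddle point of this step is one structure. How many numbers does it carry, and which of them is meant by the barrier? The level is ωB97M-V/def2-TZVP//B3LYP-D3(BJ)/def2-SVP in the gas phase, the energies are given in electronic energy and a barrier is counted from the separated molecules, unless something else is named. On that footing the calculation gives a barrier of 10.7 kcal/mol in electronic energy above the separated molecules at ωB97M-V/def2-TZVP//B3LYP-D3(BJ)/def2-SVP in the gas phase.

What happens when the vibrations enter? Zero-point energy brings a barrier of 11.8 kcal/mol in electronic energy with zero-point energy above the separated molecules at ωB97M-V/def2-TZVP//B3LYP-D3(BJ)/def2-SVP in the gas phase.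

The enthalpy of activation is the heat taken up at constant pressure in carrying the starting molecules to the transition state. For this step the computed figure is a barrier of 11.3 kcal/mol in enthalpy above the separated molecules at ωB97M-V/def2-TZVP//B3LYP-D3(BJ)/def2-SVP in the gas phase.

And free energy? Its harmonic form brings a barrier of 24.2 kcal/mol in free energy (harmonic, 1 atm) above the separated molecules at ωB97M-V/def2-TZVP//B3LYP-D3(BJ)/def2-SVP in the gas phase. The low modes are a further choice, and treating them after Grimme leads to a barrier of 24.7 kcal/mol in free energy (low modes after Grimme, 1 atm) above the separated molecules at ωB97M-V/def2-TZVP//B3LYP-D3(BJ)/def2-SVP in the gas phase. The standard state is the remaining choice: the two treatments then stand at a barrier of 22.3 kcal/mol in free energy (harmonic, 1 M) above the separated molecules at ωB97M-V/def2-TZVP//B3LYP-D3(BJ)/def2-SVP in the gas phase and a barrier of 22.8 kcal/mol in free energy (low modes after Grimme, 1 M) above the separated molecules at ωB97M-V/def2-TZVP//B3LYP-D3(BJ)/def2-SVP in the gas phase.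

Each of these counts began at the separated molecules. Where else can a count begin? The reactant end of the path is a minimum of its own, the complex of the two partners. From there the calculation arrives at a barrier of 16.7 kcal/mol in electronic energy above the complex of the two partners at ωB97M-V/def2-TZVP//B3LYP-D3(BJ)/def2-SVP in the gas phase. How far apart do the two zeros lie? For that gap, counted from the complex of the two partners the barrier in electronic energy at B3LYP-D3(BJ)/def2-SVP in the gas phase is 8.2 kcal/mol higher than counted from the separated molecules. The depth of the complex is no sharp number here: in a double-zeta basis close partners borrow each other's basis functions, and that lowers both the complex and the transition state by a few kcal/mol against the separated molecules.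

Where does the step lead? The path ends at the ring of five atoms on the right.

The step has a reaction energy of -46.0 kcal/mol in electronic energy between the minima at the two ends of the path at ωB97M-V/def2-TZVP//B3LYP-D3(BJ)/def2-SVP in the gas phase.

The calculation also finds a reaction energy of -43.7 kcal/mol in electronic energy between the minima at the two ends of the path at B3LYP-D3(BJ)/def2-SVP in the gas phase.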